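`CCC[CH2:9][C:6][O:3]C`

Notes to self, on what "the barrier" means for this one step. Start with the drawing. C6 has just two neighbours: the methoxy oxygen O3 and the carbon C9. C9 carries a propyl chain and two hydrogens, and one of those hydrogens is named H9. The methyl group sits on O3, one atom away from the reacting centre. Here is the step as drawn: `CCC[CH2:9][C:6][O:3]C>>CCC/[CH:9]=[CH:6]/[O:3]C`.

The step drawn here, read from left to right, is a 1,2-shift of hydrogen in a singlet carbene.

Reading the two sides against each other, H9-C6 forms and H9-C9 breaks. C9-C6 is drawn single on the left and double on the right, so it gains double-bond character. C6-O3 is drawn single on both sides, so the drawing alone says nothing about it. The propyl chain and the methyl group come through untouched.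

Open questions for later me. How high is the saddle point that carries H9 across? Does that height depend on where the count starts? How far does it move when the structures stay fixed and the level changes? And where does the step end up?

First the convention: barriers are counted from the reactant at its lowest located minimum; unless something else is named they are given in electronic energy, in the gas phase, at ωB97M-V/def2-TZVP//B3LYP-D3(BJ)/def2-SVP. On that footing, the calculation gives a 21.5 kcal/mol barrier in electronic energy above the reactant at its lowest located minimum at ωB97M-V/def2-TZVP//B3LYP-D3(BJ)/def2-SVP in the gas phase.

Now the starting point. One molecule goes in, so the question of separated partners drops away. The reactant end of the path, though, is a starting point of its own. The same saddle point carries a 21.1 kcal/mol barrier in electronic energy above the minimum at the reactant end of the path at ωB97M-V/def2-TZVP//B3LYP-D3(BJ)/def2-SVP in the gas phase.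

Now the level of theory, with the geometries left alone. Keeping the structures of the saddle point and of the minima on both sides as B3LYP-D3(BJ)/def2-SVP gave them, the barrier in electronic energy above the reactant at its lowest located minimum in the gas phase is 20.7 kcal/mol at B3LYP-D3(BJ)/def2-SVP, 23.4 kcal/mol at B3LYP-D3(BJ)/6-31G(d), 21.1 kcal/mol at M06-2X/6-311+G(d,p), 21.3 kcal/mol at ωB97X-D/def2-TZVP and 21.5 kcal/mol at ωB97M-V/def2-TZVP.

Each shift gets read against the level that produced the geometries. Set against B3LYP-D3(BJ)/def2-SVP, B3LYP-D3(BJ)/6-31G(d)//B3LYP-D3(BJ)/def2-SVP raises the barrier, counted from the reactant at its lowest located minimum, by 2.7 kcal/mol, both in electronic energy in the gas phase. Next, set against B3LYP-D3(BJ)/def2-SVP, M06-2X/6-311+G(d,p)//B3LYP-D3(BJ)/def2-SVP moves the barrier, counted from the reactant at its lowest located minimum, by 0.4 kcal/mol, which counts as about the same, both in electronic energy in the gas phase. And for the remaining functional, set against B3LYP-D3(BJ)/def2-SVP, ωB97X-D/def2-TZVP//B3LYP-D3(BJ)/def2-SVP moves the barrier, counted from the reactant at its lowest located minimum, by 0.6 kcal/mol, which counts as about the same, both in electronic energy in the gas phase.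

Last question: where the step leads. The product is `CCC/[CH:9]=[CH:6]/[O:3]C`, with the former H9 now on C6 and the methoxy oxygen still attached there.

The step has a reaction energy in electronic energy between the minima at the two ends of the path at ωB97M-V/def2-TZVP//B3LYP-D3(BJ)/def2-SVP in the gas phase that comes to -47.3 kcal/mol.

It also shows a reaction energy in electronic energy between the minima at the two ends of the path at B3LYP-D3(BJ)/def2-SVP in the gas phase that comes to -51.1 kcal/mol.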